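`C[Si](C)(C)C[N:4]=[N+:5]=[N-:9].FC(F)(F)[C:1]#[N:3]`

A trimethylsilylmethyl group sits on N4 of the azide, bound through its methylene carbon, and a trifluoromethyl group sits on C1 of the cyano group: `C[Si](C)(C)C[N:4]=[N+:5]=[N-:9].FC(F)(F)[C:1]#[N:3]>>C[Si](C)(C)C[n:4]1[n:5][n:9][n:3][c:1]1C(F)(F)F`.

As drawn, from left to right, this step is a 1,3-dipolar cycloaddition of an organic azide to a cyano group.

What stands on the left? Two molecules. `C[Si](C)(C)C[N:4]=[N+:5]=[N-:9]` is trimethylsilylmethyl azide, with its three nitrogens N4, N5 and N9 in an unbranched chain; N5 carries a formal positive charge and N9 a formal negative charge. `[N:3]#[C:1]C(F)(F)F` is trifluoroacetonitrile, in which C1 and N3 are joined by a triple bond.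

What stands on the right? One molecule, `C[Si](C)(C)Cn1nnnc1C(F)(F)F`, a tetrazole. Its ring has five members, one carbon and four nitrogens, and it carries no formal charge.

Which bonds are new? Two bonds form. N4-C1 joins the substituted end of the azide to the cyano carbon, and N9-N3 joins the negatively charged end of the azide to the cyano nitrogen.

Which bonds are gone? As drawn, none breaks. C1-N3, a triple bond on the left, is a ring bond on the right.

Where do the two groups end up? They stand on neighbouring ring atoms, the methylene carbon on N4 and the trifluoromethyl carbon on C1.

The level is B3LYP-D3(BJ)/def2-SVP in the gas phase, for geometries and harmonic frequencies too; in this class two molecules become one; the two reaction energies told here are taken between the separate, relaxed molecules of the two sides, as the product side's energy less the reactant side's; 298.15 K, every species an ideal gas at 1 atm; the entropy term means minus the temperature times the entropy of the product side less that of the reactant side, so lost entropy shows as a plus.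

This step has an electronic reaction energy of -42.8 kcal/mol; in free energy it stands at -25.4 kcal/mol: a correction of +17.4 kcal/mol.

+14.3 kcal/mol is the entropy term by itself: two freely moving molecules have become one, which trades translation and rotation for vibration; the rest of the correction, +3.1 kcal/mol, is zero-point energy and thermal enthalpy.

Whatever the class, over 30,148 computed steps in which two molecules become one, the largest with 28 non-hydrogen atoms, the median correction is +18.1 kcal/mol, four in five from +16.0 kcal/mol to +19.8 kcal/mol; for a step whose class is not counted, that gives the rule by the count of molecules: electronic reaction energy plus 18.1 kcal/mol, margin 2.1 kcal/mol. That margin comes from the classes counted, most of them cycloadditions, and does not hold for every class: many steps that join two molecules add only about 15 kcal/mol.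

+17.5 kcal/mol is the median correction of 31 counted steps of this one class; four in five of them lie from +16.9 kcal/mol to +18.2 kcal/mol; this step lies inside that range.

To estimate the reaction energy in free energy of a further step of this class, add 17.5 kcal/mol to its electronic reaction energy and allow a margin of 0.7 kcal/mol, that range's farthest reach from its median, which covers at least four in five of the counted steps; neither margin says how accurate a reaction energy is at this level: each measures the spread of the correction.

The rule by the count of molecules, worked on this step, gives -24.7 kcal/mol where the calculation has -25.4 kcal/mol: 0.7 kcal/mol apart, inside that rule's margin of 2.1 kcal/mol.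

The class's rule on this step: -42.8 kcal/mol plus 17.5 kcal/mol gives -25.3 kcal/mol, which lies 0.1 kcal/mol from the computed -25.4 kcal/mol, inside the class's margin of 0.7 kcal/mol; of the two the class's rule lands nearer.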